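Read from the drawn reaction, `CN=[C:3]=[N:8]C.[O:6]=[CH:7][OH:5]>>C/N=[C:3](/[NH:8]C)[O:6][CH:7]=[O:5]`, the bonds to be made are N8-H5 and C3-O6, and the bond to be broken is O5-H5. The step drawn here, read from left to right, is an addition of a carboxylic acid to a carbodiimide over a ring of six, giving the O-acylisourea. The left side holds two molecules: the carbodiimide `CN=[C:3]=[N:8]C`, with a methyl group on N8 and another on the unlabelled nitrogen, and formic acid `[O:6]=[CH:7][OH:5]`, whose only carbon, C7, bears a hydrogen atom. The right side holds one molecule, `C/N=[C:3](/[NH:8]C)[O:6][CH:7]=[O:5]`. O6, the carbonyl oxygen of the acid, is the atom that bonds to C3, the central carbon of the carbodiimide. H5, the hydroxyl hydrogen on O5, ends on N8, which then bears one hydrogen atom and one methyl group. N8-C3 drops to a single bond, O6-C7 drops to a single bond, and C7-O5 rises to a double bond. O5 is the carbonyl oxygen of the formate unit on the product side, and O6 is the oxygen that links C7 to C3. The class is one in which two molecules become one; the two reaction energies told here are taken between the separate, relaxed molecules of the two sides, as the product side's energy less the reactant side's; a single level serves throughout, B3LYP-D3(BJ)/def2-SVP in the gas phase, for geometries and harmonic frequencies too; each species counts as an ideal gas at 1 atm, 298.15 K. A correction of +15.0 kcal/mol leads from this step's reaction energy of -20.6 kcal/mol in electronic energy to -5.6 kcal/mol in free energy. The entropy term alone comes to +13.0 kcal/mol: the product is one molecule where two moved and turned freely, and that motion is now vibration; zero-point energy and thermal enthalpy make up the other +2.0 kcal/mol of the correction. Across all classes, over 22,021 computed steps in which two molecules become one (none larger than 28 non-hydrogen atoms), +18.1 kcal/mol is the median correction, and from +16.1 kcal/mol to +19.7 kcal/mol lie four in five; where no class is known, add 18.1 kcal/mol to the electronic reaction energy and keep a margin of 2.0 kcal/mol. The margin is too narrow for some kinds of joining, though, whose correction is only about 15 kcal/mol. Within the class, over 49 counted steps, the correction has its median at +15.1 kcal/mol; +14.5 kcal/mol to +16.5 kcal/mol holds four of five; this step lies inside that range. With the class known, add 15.1 kcal/mol to a further step's electronic reaction energy to get the one in free energy, with a margin of 1.4 kcal/mol, as far as that range reaches from the median; both margins are on the correction between the two kinds of energy, neither on the level's own error. The coarser rule, worked on this step, gives -2.5 kcal/mol where the calculation has -5.6 kcal/mol: 3.1 kcal/mol apart, outside the coarser rule's margin of 2.0 kcal/mol. With the class known, -20.6 kcal/mol plus 15.1 kcal/mol comes to -5.5 kcal/mol, which leaves 0.1 kcal/mol to the computed -5.6 kcal/mol, inside the class's margin of 1.4 kcal/mol; here the class's rule comes nearer.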